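Notes on one step of one small ring. In `N[C@@H:7]1[O:9][CH2:5][C@H:8]1O` the amino group sits on C7 and the hydroxyl group on C8, and these two carbons are ring neighbours; the step as drawn is `N[C@@H:7]1[O:9][CH2:5][C@H:8]1O>>N[CH:7]=[O:9].O[CH:8]=[CH2:5]`. The steps classed with this one are steps that start from one molecule, taken from two public data sets and computed anew; they share one pattern of bonds with it: a carbon-carbon bond breaks, a carbon-oxygen bond breaks, a carbon-carbon single bond becomes a double bond and a carbon-oxygen single bond becomes a double bond. The sorting looks at the changing bonds and at which of them share an atom, at nothing beyond in the molecule; the members hold up to 9 non-hydrogen atoms.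

The reactant is a substituted oxetane, a four-membered ring running C7, O9, C5, C8 and back to C7, with O9 as the only ring oxygen. C7 stands between O9 and C8 and carries the amino nitrogen and one hydrogen. C8 stands between C7 and C5 and carries the hydroxyl oxygen and one hydrogen. C5 is the ring methylene, with two hydrogens and no substituent. O9 carries nothing outside the ring. Two bonds break, C7-C8 and C5-O9, and these are opposite edges of the ring, with no atom shared between them. The two remaining ring edges are the ones that change order. At the saddle point the reacting atoms form a ring of four atoms. C7-O9 rises to a double bond, and that pair leaves as `N[CH:7]=[O:9]`, formamide, with C7 now bearing the carbonyl oxygen O9, the amino group and one hydrogen. C8-C5 rises to a double bond, and that pair leaves as `[CH2:5]=[CH:8]O`, ethenol, with C8 now bearing the hydroxyl group and one hydrogen, and C5 a methylene end.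

One level throughout, B3LYP-D3(BJ)/def2-SVP, geometries and harmonic frequencies included; 298.15 K, an ideal gas at 1 atm; in this class one molecule passes through the saddle point; each barrier is taken from the minimum at the reactant end of the path. A free energy of activation holds more than the electronic barrier: the changes in zero-point energy and thermal enthalpy, and the entropy change times minus the temperature. This step's barrier: 48.8 kcal/mol in electronic energy, 45.3 kcal/mol in free energy; the correction is -3.5 kcal/mol. By itself the entropy term is -0.8 kcal/mol: on one molecule's way to the saddle point, translation and nearly all rotation stay as they were. Over 90 counted steps of the class: a median correction of -3.5 kcal/mol, -4.6 kcal/mol to -2.7 kcal/mol for four in five; this step's correction lies inside that range. A margin of 1.1 kcal/mol around the electronic barrier less 3.5 kcal/mol took in at least four in five of these steps: keep it for a further step. Here: 48.8 kcal/mol less 3.5 kcal/mol leaves 45.3 kcal/mol, against 45.3 kcal/mol computed: 0.0 kcal/mol apart, inside the margin.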